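`[CH:8]#[N+:2][O-:5].CC[C:7](C(C)(C)C)=[O:9]`

Carbonyl carbon C7 of the ketone carries an ethyl group and a tert-butyl group, and the nitrile oxide's end carbon C8 carries a single hydrogen. Reaction as drawn: `[CH:8]#[N+:2][O-:5].CC[C:7](C(C)(C)C)=[O:9]>>CC[C@@:7]1(C(C)(C)C)[O:5][N:2]=[CH:8][O:9]1`. As drawn, from left to right, this step is a 1,3-dipolar cycloaddition of a nitrile oxide to a carbonyl group. Take the nitrile oxide on its own: C8 is triple-bonded to N2, N2 is bonded to O5, with the formal plus charge on N2 and the formal minus charge on O5. In the ketone, C7 and O9 make up the carbonyl group. Two bonds form: C8-O9 joins the end carbon of the nitrile oxide to the carbonyl oxygen, and O5-C7 joins its oxygen to the carbonyl carbon. O9-C7 drops to a single bond. C8-N2, drawn triple on the left, is drawn double on the right. Neither formal charge is left in the product. Its ring runs C7, O5, N2, C8, O9 and closes back on C7, which holds two ring oxygens and is drawn with a defined configuration. At the saddle point the reacting atoms form a ring of five atoms. One level serves throughout, B3LYP-D3(BJ)/def2-SVP, and the energies are electronic; a barrier is counted from the separated molecules; a solvent model enters by single points alone, on the geometries optimised in the gas phase. This step's barrier stands at 12.0 kcal/mol in the gas phase and at 13.9 kcal/mol in a conductor-like polarizable continuum model of toluene: a change of +1.9 kcal/mol. With 72 steps of this class counted, this change of medium moves the barrier by +1.5 kcal/mol in the median; +1.2 kcal/mol to +1.9 kcal/mol covers eight of ten steps; this step, itself counted, lies at the upper edge of that span. Turning to a further step of this class, its barrier in the gas phase plus 1.5 kcal/mol stands for the one in the conductor-like model of toluene, the margin being 0.4 kcal/mol (so far does the span reach from its median); the margin is on the shift alone, not on how true the continuum model is. Taking this step as the case, 12.0 kcal/mol plus 1.5 kcal/mol is 13.5 kcal/mol, beside 13.9 kcal/mol computed in the conductor-like model of toluene; the gap, 0.4 kcal/mol, lies inside the margin; had nothing been added, 1.9 kcal/mol would lie between the two.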